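Let us put the two partners on the board and read what sits where. On the left we have `CC[C:2]#[CH:5]`: C2 carries an ethyl group, C5 carries a single hydrogen, and these two carbons share the triple bond at the end of the chain. Beside it stands `C[B:8](C)[Cl:4]`: B8 carries two methyl groups and Cl4, and nothing else. Written as one step, we have `CC[C:2]#[CH:5].C[B:8](C)[Cl:4]>>CC/[C:2](=[CH:5]/[Cl:4])[B:8](C)C`.

As drawn, from left to right, this step is a haloboration of an alkyne, boron and the halogen adding to one side over four centres.

Let us read the labels across the arrow. On the right, C2 still carries its ethyl group and now also carries B8 with the two methyl groups. C5 keeps its hydrogen and now carries Cl4. So C2-B8 forms, C5-Cl4 forms and B8-Cl4 breaks: two bonds form and one breaks. C2-C5 is drawn triple on the left and double on the right. Cl4 has a bond to B8 on the left and a bond to C5 on the right.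

We now walk along the path from the reactant end, and we need two conventions on the board. For the energies, unless something else is named, barriers are counted from the complex of the two partners and given in electronic energy, in the gas phase, at B3LYP-D3(BJ)/def2-SVP. For the bonds, bond orders are Wiberg bond orders in the IAO basis.

We begin with the three drawn bonds, C2-B8, C5-Cl4 and B8-Cl4, at the start of the stretch. The point at 1% of the stretch of the path in which the bonds change has an electronic energy at B3LYP-D3(BJ)/def2-SVP in the gas phase of 6.2 kcal/mol above the complex of the two partners, with 2.53 Å for C2-B8 (bond order 0.08), 2.90 Å for C5-Cl4 (0.01), 1.82 Å for B8-Cl4 (1.08).

Where on the path does the transition state lie? The transition state is reached at 43% of the stretch of the path in which the bonds change.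

And how high does it stand? The calculation gives a 21.2 kcal/mol barrier above the complex of the two partners, in electronic energy at B3LYP-D3(BJ)/def2-SVP in the gas phase. Right beside it stands a 23.0 kcal/mol barrier above the complex of the two partners, in electronic energy at ωB97M-V/def2-TZVP//B3LYP-D3(BJ)/def2-SVP in the gas phase.

Along the path the bonds change in one stage. Do the two bonds at Cl4 change together, or one after the other? Along the path C5-Cl4 and B8-Cl4 change together.

And how does C2-B8 compare with those two bonds at the transition state? C2-B8 is further along than C5-Cl4 at the transition state, and at the transition state, C2-B8 is further along than B8-Cl4.

How far have all three come by then? The three forming and breaking bonds have made 44% of their change in bond order at the transition state, on average: by that measure (under 40% early, over 60% late) it is central; where it lies on the way, in per cent of the stretch, is another measure.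

Past the transition state we look again at C2-B8, C5-Cl4 and B8-Cl4. The point at 74% of the stretch of the path in which the bonds change has an electronic energy at B3LYP-D3(BJ)/def2-SVP in the gas phase of 5.2 kcal/mol above the complex of the two partners, with 1.58 Å for C2-B8 (bond order 0.90), 1.86 Å for C5-Cl4 (0.91), 2.36 Å for B8-Cl4 (0.30).

At 74% of that stretch the path is not yet at its end: the energy there lies 11.9 kcal/mol above the minimum at the product end of the path. The whole step comes to a reaction energy of -6.7 kcal/mol between the minima at the two ends of the path, in electronic energy at B3LYP-D3(BJ)/def2-SVP in the gas phase.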